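The forecaster had the drawn structures, the bonds that change, the level, the medium and the question; it had no number from the calculation, neither an energy nor a length. What it looked at was this: `C[Si](C)(C)C[C:6]1=[C:7](C#N)[C:3](=[O:10])[C:1](=[O:5])[O:2]1>>C[Si](C)(C)C[C:6]([C:7](C#N)=[C:3]=[O:10])=[O:2].[C-:1]#[O+:5]`. The step drawn here, read from left to right, is a loss of carbon monoxide from a furan-2,3-dione to an alpha-oxoketene.

Read the left side first. The reactant is a five-membered ring with two neighbouring carbonyl groups and one ring oxygen. C1 carries O5 and is bonded to O2 and to C3, and C3 carries O10. C6 and C7 share the ring double bond, with the cyano group on C7 and the trimethylsilylmethyl group on C6. O2 closes the ring onto C6. Two bonds break, O2-C1 and C1-C3, so C1 leaves with O5 as carbon monoxide, and C1-O5 rises to a triple bond. O2 stays on C6, and O2-C6 rises to a double bond, which gives a ketone. C7-C6 drops to a single bond, C3-C7 rises to a double bond, and C3 with O10 becomes the end of the ketene.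

From these structures the forecaster reasoned that the two cleavages would run strongly out of step. The forecaster judged the C1-C3 bond between two carbonyl carbons to be the weakest in the ring. It expected that bond to be polarised toward rupture already and to stretch first. That should put it far along at the saddle point. The forecaster mistakenly expected O2-C1 to pick up partial double-bond character as the departing fragment began to look like carbon monoxide, a change that strengthens C1-O5 instead, and it expected O2-C1 to lag with only a small stretch. The cyano group should pull electron density toward itself and the trimethylsilylmethyl group should offer mild electron release, and the forecaster reasoned that both would lower the barrier somewhat against an unsubstituted ring. The forecaster pictured a ring still largely intact at O2, broken at C3, with the ketene only half formed, and it concluded that the transition state would sit at a central position.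

Now the calculation, geometry before energy. The saddle point has a single imaginary frequency of 164i cm-1. The ring minimum has O2-C1 measuring 1.40 Å at the reactant end of the path. The optimised saddle structure has O2-C1 measuring 2.19 Å at the transition state. The forecast of 1.72 Å for O2-C1 proved 0.47 Å too short.

The other breaking bond begins with C1-C3 measuring 1.56 Å at the reactant end of the path. In the computed saddle structure we then find C1-C3 measuring 2.23 Å at the transition state. The forecast of 2.10 Å for C1-C3 proved 0.13 Å too short, which counts as a hit.

Across the saddle, O2-C1 makes up 31% of the stretching of the two breaking bonds in the imaginary mode, and C1-C3 makes up 69% of the stretching of the two breaking bonds in the imaginary mode.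

On to the electrons. Bond orders are Wiberg bond orders in the IAO basis and charges are IAO charges, at B3LYP-D3(BJ)/def2-SVP. The leaving carbon has a charge of 0.47 e on C1 at the reactant end of the path and a charge of 0.23 e on C1 at the transition state. Its ring neighbour on the ketone side has a charge of 0.30 e on C3 at the reactant end of the path and a charge of 0.47 e on C3 at the transition state. The ring oxygen has a charge of -0.30 e on O2 at the reactant end of the path and a charge of -0.41 e on O2 at the transition state.

The two breaking bonds stand at a bond order of 0.18 for O2-C1 and a bond order of 0.25 for C1-C3. The carbon framework around them has a bond order of 1.67 for O2-C6, a bond order of 1.41 for C3-C7 and a bond order of 1.05 for C7-C6. The two carbonyl units have a bond order of 2.44 for C1-O5 and a bond order of 2.05 for C3-O10. O2-C1 has made 82% of its change in bond order, and C1-C3 has made 71% of its change in bond order. By this measure O2-C1 is ahead, so the forecast that C1-C3 would lead and O2-C1 would lag does not hold. On average the two breaking bonds stand at 77% of their change in bond order. The blind forecast that the transition state would be central does not hold: the saddle point is late.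

Energies now. Unless something else is named, barriers are counted from the minimum at the reactant end of the path and given in electronic energy, in the gas phase, at ωB97M-V/def2-TZVP//B3LYP-D3(BJ)/def2-SVP. For the overall step the calculation gives a 14.6 kcal/mol reaction energy between the minima at the two ends of the path, in electronic energy at ωB97M-V/def2-TZVP//B3LYP-D3(BJ)/def2-SVP in the gas phase. Then the climb itself. The barrier in electronic energy above the minimum at the reactant end of the path in the gas phase, always with the saddle point and the minima on both sides as optimised at B3LYP-D3(BJ)/def2-SVP, comes to 29.0 kcal/mol at B3LYP-D3(BJ)/def2-SVP, 27.5 kcal/mol at B3LYP-D3(BJ)/6-31G(d), 25.5 kcal/mol at B3LYP-D3(BJ)/def2-TZVP, 33.5 kcal/mol at ωB97X-D/def2-SVP and 27.3 kcal/mol at ωB97M-V/def2-TZVP. The blind forecast of 29.0 kcal/mol for the barrier in electronic energy above the minimum at the reactant end of the path at ωB97M-V/def2-TZVP//B3LYP-D3(BJ)/def2-SVP in the gas phase proved 1.7 kcal/mol too high, which counts as a hit.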